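`CC[C@@:2](c1cccnc1)([C:3](=[O:9])[O-:1])[N+:6](=O)[O-]`

A: Start with C2. It carries four groups as drawn: an ethyl group, a pyridine ring, a nitro group through N6, and the carboxylate carbon C3. C3 bears O9 and O1, and the negative charge of the carboxylate is drawn on O1.

B: And the step as drawn?

A: It is `CC[C@@:2](c1cccnc1)([C:3](=[O:9])[O-:1])[N+:6](=O)[O-]>>CC[C:2](c1cccnc1)=[N+:6]([O-])[O-].[C:3](=[O:9])=[O:1]`. The step drawn here, read from left to right, is a loss of carbon dioxide from a nitroacetate anion.

B: What changes in the drawing?

A: C3-C2 is the one bond marked as breaking. C3 leaves with O9 and O1 as neutral carbon dioxide, and O1-C3 rises to a double bond. C2 keeps the ethyl group, the ring and N6, and C2-N6 rises to a double bond, while the double bond from N6 to oxygen drops to a single bond. The negative charge stays with the fragment that holds N6.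

B: What would someone expect who had only these structures?

A: The forecaster reasoned that the nitro group would take up the electron pair left on C2. It reasoned that the pyridine ring would act as a second conjugating partner. It argued that the continuum solvent should stabilise the delocalized anion. It concluded that the barrier should lie below that of an unactivated carboxylate. The forecaster expected a negative reaction energy because a localized carboxylate would be traded for a stable linear molecule plus a delocalized anion.

B: Then we need energies. On what footing?

A: Here the level is ωB97M-V/def2-TZVP//B3LYP-D3(BJ)/ma-def2-SVP (with p functions on hydrogen) in a conductor-like polarizable continuum model of water, energies are told in electronic energy and a barrier is measured from the reactant at its lowest located minimum, save where something else is named; the geometries were optimised in that medium too.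

B: How high is the saddle point?

A: The calculation finds a barrier of 15.1 kcal/mol at ωB97M-V/def2-TZVP//B3LYP-D3(BJ)/ma-def2-SVP (with p functions on hydrogen) in a conductor-like polarizable continuum model of water, in electronic energy, above the reactant at its lowest located minimum. The blind forecast of 16.0 kcal/mol for the barrier in electronic energy above the reactant at its lowest located minimum at ωB97M-V/def2-TZVP//B3LYP-D3(BJ)/ma-def2-SVP (with p functions on hydrogen) in a conductor-like polarizable continuum model of water was 0.9 kcal/mol too high, which counts as a hit.

B: Now bring in the vibrations. What comes with zero-point energy?

A: That kind of energy brings a barrier of 13.6 kcal/mol at ωB97M-V/def2-TZVP//B3LYP-D3(BJ)/ma-def2-SVP (with p functions on hydrogen) in a conductor-like polarizable continuum model of water, in electronic energy with zero-point energy, above the reactant at its lowest located minimum.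

B: And enthalpy?

A: Enthalpy gives a barrier of 13.7 kcal/mol at ωB97M-V/def2-TZVP//B3LYP-D3(BJ)/ma-def2-SVP (with p functions on hydrogen) in a conductor-like polarizable continuum model of water, in enthalpy, above the reactant at its lowest located minimum.

B: Free energy?

A: Here the step shows a barrier of 13.0 kcal/mol at ωB97M-V/def2-TZVP//B3LYP-D3(BJ)/ma-def2-SVP (with p functions on hydrogen) in a conductor-like polarizable continuum model of water, in free energy (harmonic, 1 atm), above the reactant at its lowest located minimum.

B: What does the treatment of low modes after Grimme change?

A: Each vibration's entropy is placed between that of a harmonic oscillator and that of a free rotor, the softer vibrations closer to the rotor, while zero-point energy and enthalpy stay harmonic. This treatment yields a barrier of 13.3 kcal/mol at ωB97M-V/def2-TZVP//B3LYP-D3(BJ)/ma-def2-SVP (with p functions on hydrogen) in a conductor-like polarizable continuum model of water, in free energy (low modes after Grimme, 1 atm), above the reactant at its lowest located minimum.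

B: And the other standard state?

A: The harmonic version comes with a barrier of 13.0 kcal/mol at ωB97M-V/def2-TZVP//B3LYP-D3(BJ)/ma-def2-SVP (with p functions on hydrogen) in a conductor-like polarizable continuum model of water, in free energy (harmonic, 1 M), above the reactant at its lowest located minimum. The version with softened low modes comes with a barrier of 13.3 kcal/mol at ωB97M-V/def2-TZVP//B3LYP-D3(BJ)/ma-def2-SVP (with p functions on hydrogen) in a conductor-like polarizable continuum model of water, in free energy (low modes after Grimme, 1 M), above the reactant at its lowest located minimum.

B: From where else can the count start?

A: The path's own end offers a barrier of 15.1 kcal/mol at ωB97M-V/def2-TZVP//B3LYP-D3(BJ)/ma-def2-SVP (with p functions on hydrogen) in a conductor-like polarizable continuum model of water, in electronic energy, above the minimum at the reactant end of the path.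

B: Where does the step lead?

A: The step comes to a reaction energy of 5.2 kcal/mol at ωB97M-V/def2-TZVP//B3LYP-D3(BJ)/ma-def2-SVP (with p functions on hydrogen) in a conductor-like polarizable continuum model of water, in electronic energy, between the minima at the two ends of the path. It also shows a reaction energy of 1.3 kcal/mol at B3LYP-D3(BJ)/ma-def2-SVP (with p functions on hydrogen) in a conductor-like polarizable continuum model of water, in electronic energy, between the minima at the two ends of the path. It ends with a reaction energy of 8.9 kcal/mol at ωB97M-V/def2-TZVP//B3LYP-D3(BJ)/ma-def2-SVP (with p functions on hydrogen) in a conductor-like polarizable continuum model of water, in electronic energy, between the separate, relaxed molecules of the two sides. The blind forecast of -10.0 kcal/mol for the reaction energy in electronic energy between the separate, relaxed molecules of the two sides at ωB97M-V/def2-TZVP//B3LYP-D3(BJ)/ma-def2-SVP (with p functions on hydrogen) in a conductor-like polarizable continuum model of water was 18.9 kcal/mol too low.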